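`C[C:4](=O)[C@@:6]1(C)[CH:5]=[CH:7][CH:8]=[CH:1]1`

The bond that has to form is C4-C5 and the bond that has to break is C4-C6, both in the reaction as drawn: `C[C:4](=O)[C@@:6]1(C)[CH:5]=[CH:7][CH:8]=[CH:1]1>>C[C:4](=O)[C@@H:5]1[C:6](C)=[CH:1][CH:8]=[CH:7]1`. The step drawn here, read from left to right, is a [1,5]-sigmatropic shift of an acyl group around a cyclopentadiene ring.

The reactant, `C[C:4](=O)[C:6]1(C)[CH:5]=[CH:7][CH:8]=[CH:1]1`, is a ketone built on a five-membered carbon ring. Going round that ring, the atoms are C6, C5, C7, C8 and C1. C6 is the one ring carbon with four single bonds: it carries a methyl group and an acetyl group, and its two ring neighbours are C5 and C1. The carbonyl carbon of the acetyl group is C4, so C4-C6 is the single bond that ties the acetyl group to the ring. The other four ring atoms each hold one hydrogen. They make up the diene, with double bonds between C5 and C7 and between C8 and C1, and a single bond between C7 and C8.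

C4 keeps its oxygen and its methyl group throughout the step. C4-C6 breaks and C4-C5 forms, which takes the acetyl group from C6 to the neighbouring ring carbon C5. The ring bonds change with it: C5-C7 drops to a single bond, C6-C1 rises to a double bond, C8-C1 drops to a single bond and C7-C8 rises to a double bond. The product, `C[C:4](=O)[C@H:5]1[CH:7]=[CH:8][CH:1]=[C:6]1C`, has the acetyl group and one hydrogen on C5, now the saturated ring carbon and drawn with a set configuration, and C6 holds its methyl group as a carbon of a ring double bond.

Electronic energies in the gas phase, barriers from the reactant at its lowest located minimum; both levels on geometries from B3LYP-D3(BJ)/def2-SVP. The barrier of this step: 19.1 kcal/mol at B3LYP-D3(BJ)/def2-SVP; 21.9 kcal/mol at ωB97M-V/def2-TZVP; the move, +2.8 kcal/mol. That move has a median of +2.2 kcal/mol in its class (60 steps computed alike) and runs from 0.0 kcal/mol to +3.2 kcal/mol in eight of ten: this step lies inside that span. Add the class's median to a barrier at B3LYP-D3(BJ)/def2-SVP: in eight of ten or more of these steps the sum lay within 2.2 kcal/mol of the barrier at ωB97M-V/def2-TZVP; on a next step of the class allow for as much. This step's own sum, 21.3 kcal/mol, misses its barrier at ωB97M-V/def2-TZVP by 0.6 kcal/mol: within the allowance.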